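The bonds to be made in `CC(C)(C)[CH:8]=[C:6]=O.FC=[C:9]=[O:5]>>CC(C)(C)[C@H:8]1[C:6](=O)[O:5]/[C:9]1=C/F` are C8-C9 and C6-O5; C8-C6 drops to a single bond and C9-O5 drops to a single bond. As drawn, from left to right, this step is a [2+2] cycloaddition of two ketenes to a 4-alkylidene beta-lactone (the diketene type).

The left-hand molecule, `CC(C)(C)[CH:8]=[C:6]=O`, is tert-butylketene. Its C8 carries the tert-butyl group and one hydrogen and is doubly bonded to C6, the central ketene carbon, which also holds a doubly bonded oxygen. The other molecule, `[O:5]=[C:9]=CF`, is fluoroketene. Here the central ketene carbon is C9, doubly bonded on one side to O5 and on the other to an unlabelled carbon that carries fluorine and one hydrogen. The fluorine is not on a reacting atom: it stands on the carbon next to C9, whereas the tert-butyl group stands directly on C8.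

Tert-butylketene reacts across its C8-C6 bond, and the oxygen on C6 stays outside the bond changes. Fluoroketene reacts across its C9-O5 bond, and its fluorinated carbon stays outside them too. C8 of one ketene is joined to C9 of the other, and C6 of the one is joined to O5 of the other.

New in the product is a four-membered ring of C8, C6, O5 and C9. C8 is now a stereocentre, drawn with one configuration, and bears the tert-butyl group and its hydrogen. C6 is now a lactone carbonyl carbon. C9 now bears the ring oxygen and an exocyclic double bond to the fluorinated carbon, drawn with one geometry.

Barriers from the separated molecules, in electronic energy, in the gas phase, on geometries optimised at B3LYP-D3(BJ)/def2-SVP. Between B3LYP/def2-SVP and B3LYP-D3(BJ)/def2-SVP this step's barrier moves by -6.2 kcal/mol: from 12.5 kcal/mol to 6.3 kcal/mol. Eight of ten of the 266 steps of its class computed alike show a move between -7.6 kcal/mol and -4.8 kcal/mol, with a median of -6.1 kcal/mol: this step lies inside that span. The barrier at B3LYP/def2-SVP with the class's median added came within 1.5 kcal/mol of the barrier at B3LYP-D3(BJ)/def2-SVP in eight of ten or more of these steps: allow for as much on a next step of the class. Held against this step: the sum, 6.4 kcal/mol, lies 0.1 kcal/mol from the barrier at B3LYP-D3(BJ)/def2-SVP, 6.3 kcal/mol: inside the allowance.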